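A forecaster who meets this step beforehand sees the two reactants, the product, the bonds that change, the level of theory and the medium, and it sees no number of the calculation. The step as drawn is `O=C[C:9]#[N+:6][S-:1].CC[C:3](C=O)=[CH2:8]>>CC[C@:3]1(C=O)[S:1][N:6]=[C:9](C=O)[CH2:8]1`. As drawn, from left to right, this step is a 1,3-dipolar cycloaddition of a nitrile sulfide to an alkene. Partner A is `O=C[C:9]#[N+:6][S-:1]`, which bears S1, N6 and C9, and partner B is `[CH2:8]=[C:3](C=O)CC`, which bears C3 and C8. The product holds a five-membered ring in which sulfur and nitrogen are bonded to each other. Two bonds form, C9-C8 and S1-C3. C9 carries a formyl group, C8 is a methylene end, and C3 carries both an ethyl group and a formyl group.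

The forecaster expected C8 to act as the electrophilic site of the enal. It reasoned that C9 would therefore settle on C8 at the closer contact. Large, soft sulfur was thought to reach toward C3 from a greater distance. The forming sulfur-carbon contact should be long at the transition state, and the carbon-carbon contact should be the closer of the two. The forecaster argued that the two formyl groups would draw density from C9 and C3 and leave the pairing mismatched. It expected this mismatch to add to the barrier, and it expected the same of the quaternary centre at C3 and the lost conjugation of the enal. Both forming bonds should still be long at the transition state, and the forecaster concluded that the transition state would be early.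

Turning to the calculation, energies are given in electronic energy at ωB97M-V/def2-TZVP//B3LYP-D3(BJ)/def2-SVP in the gas phase, unless something else is named, and a barrier is counted from the complex of the two partners. For the whole step it yields a reaction energy in electronic energy between the minima at the two ends of the path at ωB97M-V/def2-TZVP//B3LYP-D3(BJ)/def2-SVP in the gas phase that comes to -51.9 kcal/mol. The climb to the saddle point comes out as a barrier of 9.4 kcal/mol in electronic energy above the complex of the two partners at ωB97M-V/def2-TZVP//B3LYP-D3(BJ)/def2-SVP in the gas phase. The blind forecast of 14.0 kcal/mol for the barrier in electronic energy above the complex of the two partners at ωB97M-V/def2-TZVP//B3LYP-D3(BJ)/def2-SVP in the gas phase came out 4.6 kcal/mol too high.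

The saddle point of this climb has a single imaginary frequency of 250i cm-1. Of the stretching of the two forming bonds in the imaginary mode, C9-C8 makes up 88%, and of the stretching of the two forming bonds in the imaginary mode, S1-C3 makes up 12%. The optimised structure has a C9-C8 distance of 2.27 Å at the transition state. Concerning this contact, the forecast of 2.20 Å for C9-C8 came out 0.07 Å too short, which counts as a hit. For the sulfur end, the structure has an S1-C3 distance of 3.11 Å. The forecast of 2.65 Å for S1-C3 came out 0.46 Å too short. The finished ring, for reference, has a C9-C8 distance of 1.51 Å at the product end of the path and an S1-C3 distance of 1.89 Å.

What does it cost to bring the partners into this geometry? The electronic distortion energy of partner B at B3LYP-D3(BJ)/def2-SVP in the gas phase, 5.2 kcal/mol, is smaller than that of partner A, 7.6 kcal/mol. Against this stands an electronic interaction energy of -13.7 kcal/mol between the two distorted partners at the transition state at B3LYP-D3(BJ)/def2-SVP in the gas phase. Among the frontier orbitals of the separate partners, the gap from the HOMO of partner B to the LUMO of partner A at B3LYP-D3(BJ)/def2-SVP, 3.9 eV, is smaller than the gap from the HOMO of partner A to the LUMO of partner B at B3LYP-D3(BJ)/def2-SVP, 5.0 eV.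

How far have the bonds come at the saddle point? Bond orders are Wiberg bond orders in the IAO basis and charges are IAO charges, at B3LYP-D3(BJ)/def2-SVP. The two new contacts show a bond order of 0.22 for C9-C8 at the transition state and a bond order of 0.10 for S1-C3. The bonds already present at the reacting ends show a bond order of 2.14 for C9-N6 and a bond order of 1.65 for C8-C3. C9-C8 has covered 22% of the way to its product bond order, and S1-C3 has covered 11% of the way to its product bond order. The two forming bonds have made 17% of their change in bond order on average, and the structure carries a synchronicity of 0.68 at the transition state. The path has a single stage. As for the sequence, along the path C9-C8 changes before S1-C3. On the position of the saddle point along the path, the blind forecast that the transition state would be early holds: the transition state is early.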